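Notes to self on the ring contraction `O[c:5]1[cH:1]o[nH:6][c:8]1=[O:2]>>O[C:5]([C@H:1]1O[NH:6]1)=[C:8]=[O:2]`.

Start with what the drawing shows. The reactant `[O:2]=[c:8]1[nH:6]o[cH:1][c:5]1O` is a five-membered ring made of C1, the ring oxygen, N6, C8 and C5. C8 carries the exocyclic oxygen O2, C5 carries a hydroxyl group, C1 carries a hydrogen, and N6 carries a hydrogen too. N6 and C1 both sit on the ring oxygen, one on each side of it. In the product `[O:2]=[C:8]=[C:5](O)[C@@H:1]1[NH:6]O1` N6-C8 breaks and N6-C1 forms. The new link closes a three-membered ring of carbon, oxygen and nitrogen. C8, cut off from nitrogen, ends up as the middle carbon of a ketene hanging on C5, which keeps its hydroxyl group. The reacting atoms N6, C8, C5 and C1 make up a ring of four atoms at the transition state.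

What would one guess from the structures alone? The forecaster reasoned that the product is costly on several counts: a small ring with two heteroatoms, a ketene without its amide-type stabilization, and a delocalized ring given up. It expected the step to be strongly endothermic, so the transition state should look like the product. The forecaster thought that stretching the nitrogen-carbonyl link would be the expensive part of the motion. It reasoned that the two atoms of the new bond should already be close across the ring oxygen, so closing the small ring would cost little once the nitrogen pulls away. The forecaster therefore expected cleavage to run ahead of closure, all over one transition state with no resting place between. The barrier was expected to be very high.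

Now walk the path. Conventions to fix beforehand: energies are given in electronic energy at B3LYP-D3(BJ)/def2-SVP in the gas phase, unless something else is named, and a barrier is counted from the minimum at the reactant end of the path; the bond orders are of Wiberg's kind, in the IAO basis.

The thing to watch at the reactant end is where N6 stands relative to its old and new carbon partners: at 2% of the stretch of the path in which the bonds change the electronic energy at B3LYP-D3(BJ)/def2-SVP in the gas phase is 8.4 kcal/mol above the minimum at the reactant end of the path, with N6-C1 at 2.20 Å (bond order 0.05), N6-C8 at 1.53 Å (0.97).

Next I look at the same two distances at the top of the profile. In the calculation, at 76% of that stretch the energy is 88.2 kcal/mol, with N6-C1 at 1.88 Å (bond order 0.53), N6-C8 at 2.48 Å (0.15). As for the saddle point, the transition state lies at 76% of the stretch of the path in which the bonds change.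

How do the two bond changes line up along the way? N6-C8 reaches half of its change at 36% of that stretch, and N6-C1 reaches half of its change at 76% of that stretch. On the sequence: the blind forecast that N6-C8 would change before N6-C1 along the path holds: along the path N6-C1 lags behind N6-C8. On the number of stages: the forecast that the path would run in one stage holds: the path has a single stage. On the position of the saddle point: the forecast that the transition state would be late holds: judged by how far the bond changes have come, the transition state is late.

That leaves the height of the climb. The calculation gives an 88.2 kcal/mol barrier in electronic energy above the minimum at the reactant end of the path at B3LYP-D3(BJ)/def2-SVP in the gas phase. A single-point check on the same geometries gives an 86.7 kcal/mol barrier in electronic energy above the minimum at the reactant end of the path at ωB97M-V/def2-TZVP//B3LYP-D3(BJ)/def2-SVP in the gas phase. On the height: the blind forecast of 52.0 kcal/mol for the barrier in electronic energy above the minimum at the reactant end of the path at B3LYP-D3(BJ)/def2-SVP in the gas phase came out 36.2 kcal/mol too low.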